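Here is the fork. You begin with the same two molecules on both paths, `O=Cc1cccc([C:1]#[N+:4][S-:9])c1` and `CO[CH:7]=[CH2:5]`, and only the way they join differs. Look at the molecule with the aldehyde group: a benzene ring carries that group, and the same ring carries the chain C1, N4, S9. In the other molecule, C7 bears the methoxy group and C5 is the methylene end of the double bond. What can these two do? C1 and S9 each take one end of the double bond. Either way the product holds a five-membered ring, and the aldehyde group stays as it is.

Where, then, do the paths part? They part in the pairing. On the substituted carbon at sulfur path, `O=Cc1cccc([C:1]#[N+:4][S-:9])c1.CO[CH:7]=[CH2:5]>>CO[C@@H:7]1[S:9][N:4]=[C:1](c2cccc(C=O)c2)[CH2:5]1`, C1-C5 forms and S9-C7 forms, and the carbon with the methoxy group ends up bonded to sulfur. On the substituted carbon at carbon path, `O=Cc1cccc([C:1]#[N+:4][S-:9])c1.CO[CH:7]=[CH2:5]>>CO[C@H:7]1[C:1](c2cccc(C=O)c2)=[N:4][S:9][CH2:5]1`, C1-C7 forms and S9-C5 forms, and that same carbon ends up bonded to C1. The two paths share the rest: C1-N4 drops to a double bond, and C5-C7 drops to a single bond.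

You can read all of that from the drawings. Three questions remain open. How far have the new bonds come at each transition state? How high is each barrier? And in what do the two transition states differ?

Begin with the bonds. For these, by bond order is meant the Wiberg bond order in the IAO basis, at B3LYP-D3(BJ)/def2-SVP. Take the substituted carbon at sulfur path: C1-C5 has made 28% of its change in bond order at the transition state of the substituted carbon at sulfur path, and S9-C7 has made 17% of its change in bond order. Now turn to the substituted carbon at carbon path: C1-C7 has made 33% of its change in bond order at the transition state of the substituted carbon at carbon path, and S9-C5 has made 30% of its change in bond order.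

How high are the barriers? For the energies, what follows is electronic energy at ωB97M-V/def2-TZVP on geometries from B3LYP-D3(BJ)/def2-SVP in the gas phase wherever nothing else is named, with each barrier counted from the separated molecules. Set the two paths side by side, and going from the substituted carbon at sulfur path to the substituted carbon at carbon path raises the barrier in electronic energy above the separated molecules at ωB97M-V/def2-TZVP//B3LYP-D3(BJ)/def2-SVP in the gas phase by 4.2 kcal/mol, from 8.3 kcal/mol to 12.5 kcal/mol. Which pairing does that select? The substituted carbon at sulfur path is favoured over the substituted carbon at carbon path, of the paths computed.

What, then, differs at the two transition states? Begin with their place along the path: the transition state is early in both paths. How far have the forming bonds come on average? The mean share of their change in bond order that the two forming bonds have made at the transition state of the substituted carbon at sulfur path, 22%, is smaller than that at the transition state of the substituted carbon at carbon path, 32%. And how evenly do the two new bonds move? The synchronicity at the transition state of the substituted carbon at sulfur path, 0.75, is smaller than that at the transition state of the substituted carbon at carbon path, 0.95.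

Now look past the saddle points to the two rings themselves, which differ in the carbon bonded to sulfur. What does each product hold against the starting molecules? The reaction energy in electronic energy between the separate, relaxed molecules of the two sides at ωB97M-V/def2-TZVP//B3LYP-D3(BJ)/def2-SVP in the gas phase on the substituted carbon at carbon path, -49.0 kcal/mol, is higher than that on the substituted carbon at sulfur path, -52.3 kcal/mol.

Finally, set the two barriers beside each other once more: the barrier in electronic energy above the separated molecules at B3LYP-D3(BJ)/def2-SVP in the gas phase on the substituted carbon at sulfur path, 2.9 kcal/mol, is lower than that on the substituted carbon at carbon path, 7.4 kcal/mol.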